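Two bonds have to break and none has to form in `C[C@]1(C=O)C[C@:3]2(C)[N:5]=[CH:6][C@H:8]1[N:7]=[N:9]2>>C[C@]1(C=O)C[C:3](C)=[N:5][CH:6]=[CH:8]1.[N:7]#[N:9]`: C3-N9 and N7-C8. Both tie the nitrogen pair N7 and N9 to the carbon skeleton, so their loss sets that pair free as dinitrogen, `[N:7]#[N:9]`. The reactant `C[C@@:3]12C[C@](C)(C=O)[C@@H:8]([CH:6]=[N:5]1)[N:7]=[N:9]2` is bicyclic, with C3 and C8 as bridgeheads. Three bridges of two atoms each run between them: N9 and N7, joined by a double bond; N5 and C6, also joined by a double bond; and a methylene group with a quaternary carbon. C3 carries a methyl group and C8 carries one hydrogen. The quaternary carbon is bonded to C8 and carries a second methyl group and a formyl group. Each pair of bridges closes a six-membered ring. C3 and C8 both start with four single bonds. With C3-N9 lost, C3 has three neighbours, and C3-N5 rises to a double bond. With N7-C8 lost, C8 has three neighbours, and C8-C6 rises to a double bond. C6 carries one hydrogen and has room for one double bond, so C6-N5 drops to a single bond. Each nitrogen of the departing pair loses its bond to carbon, and N9-N7 rises to a triple bond. All six changes fall in the same step. The methyl, methylene and formyl groups carry none of them. The product `C[C:3]1=[N:5][CH:6]=[CH:8][C@@](C)(C=O)C1` is monocyclic: its six-membered ring holds N5, C3, the methylene carbon, the quaternary carbon, C8 and C6, with the double bonds C3-N5 and C8-C6 linked through the single bond N5-C6. How high is the barrier to this loss of dinitrogen?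

Each number in a solvent rests on single points at the gas-phase geometries, in electronic energy at B3LYP-D3(BJ)/def2-SVP, and is set against the gas phase; the barrier is counted from the minimum at the reactant end of the path; up to 0.5 kcal/mol counts as about the same. In the calculation, the step has a barrier of 6.9 kcal/mol in the gas phase. For acetonitrile, the conductor-like model raises the barrier by 1.8 kcal/mol; SMD raises it by 2.2 kcal/mol. For toluene, the conductor-like model raises the barrier by 1.0 kcal/mol; SMD raises it by 0.9 kcal/mol. In the conductor-like model the barrier comes out 0.8 kcal/mol higher in acetonitrile than in toluene. Charges are IAO charges. The labelled atoms are C3, N5, C6, C8, N7 and N9 as drawn: at them C3-N9 and N7-C8 break, C3-N5 and C8-C6 rise to double bonds, C6-N5 drops to a single bond and N9-N7 rises to a triple bond. The labelled atoms bear about as much charge, whatever its sign, at the transition state as at the reactant end of the path. In every 100 steps computed alike whose labelled atoms bear about as much charge, signs aside, at the transition state, acetonitrile in the conductor-like model lowers the barrier in 51, raises it in 16 and leaves it about the same in 33: this step belongs to the 16 with the higher barrier; in SMD acetonitrile raises this step's barrier.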